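Right, what sits on the reacting atoms? I write the step out: `O=C1CC[N+:5](=[CH2:1])[N-:4]1.COC(=O)C[N:8]=[CH2:3]>>COC(=O)C[N:8]1[N:4]2C(=O)CC[N:5]2[CH2:1][CH2:3]1`. C1 is a plain methylene end, doubly bonded to N5, and N5 carries the formal plus charge. N4 is bonded to N5, carries the formal minus charge and has the carbonyl group right beside it. The ring in the first molecule has five atoms, one of them a carbonyl carbon. On the other side, C3 is also a methylene end, doubly bonded to N8. N8 carries a methylene group, and that methylene group leads on to the ester group.

Now I read the changes. C1-C3 forms. N4-N8 forms. C1-N5 drops to a single bond, and C3-N8 drops to a single bond.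

The step drawn here, read from left to right, is a 1,3-dipolar cycloaddition of an azomethine imine to an imine. This way round is one of two ways in which these two partners could add; calculation alone does not settle which way such partners take in an experiment.

I take the exo saddle point. How high is it? And what number does that one saddle point carry as I change the kind of energy?

I fix the ground now: the level is ωB97M-V/def2-TZVP//B3LYP-D3(BJ)/def2-SVP in the gas phase, the energies are given in electronic energy and a barrier is counted from the separated molecules, unless something else is named. Computed, the saddle point stands at a 10.7 kcal/mol barrier at ωB97M-V/def2-TZVP//B3LYP-D3(BJ)/def2-SVP in the gas phase, in electronic energy, above the separated molecules.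

With zero-point energy, I have a 12.6 kcal/mol barrier at ωB97M-V/def2-TZVP//B3LYP-D3(BJ)/def2-SVP in the gas phase, in electronic energy with zero-point energy, above the separated molecules. Enthalpy is my next stop, and there I read an 11.7 kcal/mol barrier at ωB97M-V/def2-TZVP//B3LYP-D3(BJ)/def2-SVP in the gas phase, in enthalpy, above the separated molecules.

The free energy of activation is the gap in free energy between the saddle point and the starting molecules at a given temperature and standard state. In the calculation, this saddle point carries a 26.9 kcal/mol barrier at ωB97M-V/def2-TZVP//B3LYP-D3(BJ)/def2-SVP in the gas phase, in free energy (harmonic, 1 atm), above the separated molecules.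

What about the low modes? A different treatment of them gives a 26.9 kcal/mol barrier at ωB97M-V/def2-TZVP//B3LYP-D3(BJ)/def2-SVP in the gas phase, in free energy (low modes after Grimme, 1 atm), above the separated molecules.

What about the standard state? I move it and get a 25.0 kcal/mol barrier at ωB97M-V/def2-TZVP//B3LYP-D3(BJ)/def2-SVP in the gas phase, in free energy (harmonic, 1 M), above the separated molecules. The other low-mode treatment on that same standard state gives a 25.0 kcal/mol barrier at ωB97M-V/def2-TZVP//B3LYP-D3(BJ)/def2-SVP in the gas phase, in free energy (low modes after Grimme, 1 M), above the separated molecules.

Now the other end of the path. Where does the step lead?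

The step ends with a reaction energy of -7.1 kcal/mol at ωB97M-V/def2-TZVP//B3LYP-D3(BJ)/def2-SVP in the gas phase, in electronic energy, between the minima at the two ends of the path. It also shows a reaction energy of -3.5 kcal/mol at B3LYP-D3(BJ)/def2-SVP in the gas phase, in electronic energy, between the minima at the two ends of the path.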